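Let us begin with what the forecaster could see, and what not. It saw the drawn structures, the list of bonds that change, and the level and medium of the calculation. It saw no energy, no length and no bond order. You see the same drawing here: `CN(N)[C:4](C[CH:6](O)[CH2:2][OH:1])=[O:5]>>CN(N)[C:4]1([OH:5])C[CH:6]1O.[O:1]=[CH2:2]`.

What can you read off it yourself? The reactant `CN(N)[C:4](=[O:5])C[CH:6](O)[CH2:2][OH:1]` carries a hydroxymethyl group, C2 with O1 and H1, on the carbon C6. A methylene group sits between C6 and the carbonyl carbon C4. Between the reactant and the products C6-C4 forms and O5-H1 forms. C6-C2 breaks and O1-H1 breaks. The reacting atoms make a ring of six atoms at the saddle point. The product side holds two molecules, the cyclopropane `CN(N)C1(O)CC1O` and `C=O`.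

How did the forecaster reason from there? The forecaster pictured a fragmentation in which the carbon set free would be captured by the neighbouring carbonyl group. It reasoned that the reactant would give up a strong carbonyl double bond and an ordinary carbon-carbon bond for a three-membered ring. The forecaster judged the departing fragment to be a poor one to expel. It thought that the nitrogen lone pair would deactivate the carbonyl group as a partner. The hydroxyl group on C6 was expected to give no real help. From all this the forecaster concluded that the step should cost energy overall and should have a high barrier. It expected a late transition state, with C6-C2 stretched beyond a normal bond and H1 sitting close to O5.

Now to the saddle point itself. What are the distances there? The calculation gives 1.90 Å for C6-C4 and 1.00 Å for O5-H1 and 2.41 Å for C6-C2 and 1.62 Å for O1-H1 at the transition state. To say how much of each bond is present you need a convention: bond orders are Wiberg bond orders in the IAO basis and charges are IAO charges, at B3LYP-D3(BJ)/def2-SVP on the data set's geometries. On the ring closure and the new bond to hydrogen: the bond order of C6-C4 at the transition state, 0.48, is smaller than that of O5-H1, 0.72. On the two breaking bonds: the bond order of C6-C2 at the transition state, 0.25, is larger than that of O1-H1, 0.14. As a single figure for all four: on average the four forming and breaking bonds stand at 73% of their change in bond order at the transition state.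

And the energies? A convention comes before them: unless something else is named, an energy here is an electronic energy at B3LYP-D3/TZVP in the gas phase, and a barrier is counted from the reactant as the data set optimised it on its own. The saddle point and the energies, at B3LYP-D3/TZVP, come from the RGD1 data set, which assigned the saddle point to this reaction with a trained classifier and reports no path followed from it at a DFT level; ours, on the data set's geometries, are the bond orders and charges, at B3LYP-D3(BJ)/def2-SVP. For the climb the calculation gives a 75.9 kcal/mol barrier in electronic energy at B3LYP-D3/TZVP in the gas phase (above the reactant as the data set optimised it on its own). For the balance of the two sides it gives a reaction energy of 61.3 kcal/mol in electronic energy at B3LYP-D3/TZVP in the gas phase (between the molecules of the two sides, each as the data set optimised it on its own). For the way back it gives a reverse barrier of 14.6 kcal/mol in electronic energy at B3LYP-D3/TZVP in the gas phase (above the separate products, each as the data set optimised it on its own).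

Now you can go through the forecast item by item. On the barrier: the blind forecast of 55.0 kcal/mol for the barrier in electronic energy at B3LYP-D3/TZVP in the gas phase (above the reactant as the data set optimised it on its own) came out 20.9 kcal/mol too low. On the breaking carbon-carbon bond: the blind forecast of 2.15 Å for C6-C2 at the transition state came out 0.26 Å too short. On the new bond to hydrogen: the forecast of 1.15 Å for O5-H1 came out 0.15 Å too long, which counts as a hit. On the position of the saddle point: the blind forecast that the transition state would be late holds: the saddle point is late.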